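I start from the drawing: `COc1cc[n:7]cc1.C[CH:6](C)[F:9]>>COc1cc[n+:7]([CH:6](C)C)cc1.[F-:9]`. N7 sits in a six-membered ring and carries no group of its own; its two neighbours are ring carbons. A methoxy group stands on the ring carbon opposite N7. C6 carries F9, two methyl groups and one hydrogen. On the right, N7 bears C6 and a formal positive charge, and F9 stands alone as fluoride with a negative charge. So N7-C6 forms and C6-F9 breaks. The step drawn here, read from left to right, is a Menshutkin-type alkylation of an azine at nitrogen by an alkyl halide.

Now I ask my questions. How high is the barrier of this step? Which kind of energy do I quote it in? From which starting point do I count it? I fix the convention before I write any number. Energies are given in electronic energy at ωB97M-V/def2-TZVP//B3LYP-D3(BJ)/ma-def2-SVP (with p functions on hydrogen) in a conductor-like polarizable continuum model of acetonitrile, unless something else is named, and a barrier is counted from the separated molecules; the geometries were optimised in that medium too. On that footing the step has a barrier of 33.6 kcal/mol in electronic energy above the separated molecules at ωB97M-V/def2-TZVP//B3LYP-D3(BJ)/ma-def2-SVP (with p functions on hydrogen) in a conductor-like polarizable continuum model of acetonitrile.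

I take that as my reference and change the kind of energy, one term at a time. Zero-point energy is the vibrational energy that a molecule keeps even in its lowest vibrational state. With that term included, I write down a barrier of 33.3 kcal/mol in electronic energy with zero-point energy above the separated molecules at ωB97M-V/def2-TZVP//B3LYP-D3(BJ)/ma-def2-SVP (with p functions on hydrogen) in a conductor-like polarizable continuum model of acetonitrile. Enthalpy is next, and the step has a barrier of 33.8 kcal/mol in enthalpy above the separated molecules at ωB97M-V/def2-TZVP//B3LYP-D3(BJ)/ma-def2-SVP (with p functions on hydrogen) in a conductor-like polarizable continuum model of acetonitrile. Now I turn to free energy, and I note a barrier of 44.2 kcal/mol in free energy (harmonic, 1 atm) above the separated molecules at ωB97M-V/def2-TZVP//B3LYP-D3(BJ)/ma-def2-SVP (with p functions on hydrogen) in a conductor-like polarizable continuum model of acetonitrile. The treatment of low modes is the next switch, and it gives a barrier of 45.3 kcal/mol in free energy (low modes after Grimme, 1 atm) above the separated molecules at ωB97M-V/def2-TZVP//B3LYP-D3(BJ)/ma-def2-SVP (with p functions on hydrogen) in a conductor-like polarizable continuum model of acetonitrile. Then comes the standard state. For harmonic modes I write a barrier of 42.3 kcal/mol in free energy (harmonic, 1 M) above the separated molecules at ωB97M-V/def2-TZVP//B3LYP-D3(BJ)/ma-def2-SVP (with p functions on hydrogen) in a conductor-like polarizable continuum model of acetonitrile. For the low-mode treatment I write a barrier of 43.4 kcal/mol in free energy (low modes after Grimme, 1 M) above the separated molecules at ωB97M-V/def2-TZVP//B3LYP-D3(BJ)/ma-def2-SVP (with p functions on hydrogen) in a conductor-like polarizable continuum model of acetonitrile.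

Next I move the zero. Until now every count began at the separated molecules. The two partners also form a complex, and that minimum is a starting point of its own. Counted from there, the calculation finds a barrier of 37.2 kcal/mol in electronic energy above the complex of the two partners at ωB97M-V/def2-TZVP//B3LYP-D3(BJ)/ma-def2-SVP (with p functions on hydrogen) in a conductor-like polarizable continuum model of acetonitrile.

I still want the distance between the two zeros. Counted from the complex of the two partners the barrier in electronic energy at B3LYP-D3(BJ)/ma-def2-SVP (with p functions on hydrogen) in a conductor-like polarizable continuum model of acetonitrile is 4.4 kcal/mol higher than counted from the separated molecules. One caution: in a basis of this size each partner borrows the other's basis functions once the two are close, which lowers the complex and the transition state by a few kcal/mol against the separated molecules (basis-set superposition).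

Where does the step lead? The step has a reaction energy in electronic energy between the minima at the two ends of the path at ωB97M-V/def2-TZVP//B3LYP-D3(BJ)/ma-def2-SVP (with p functions on hydrogen) in a conductor-like polarizable continuum model of acetonitrile that comes to 3.7 kcal/mol. The path also has a reaction energy in electronic energy between the minima at the two ends of the path at B3LYP-D3(BJ)/ma-def2-SVP (with p functions on hydrogen) in a conductor-like polarizable continuum model of acetonitrile that comes to -5.3 kcal/mol. The def2-TZVP basis has no diffuse functions, and so puts the fluoride ion too high in energy. B3LYP-D3(BJ)/ma-def2-SVP has them, and is the better guide here: it gives this step an electronic reaction energy of -5.3 kcal/mol between the two ends of the path, which is downhill, not uphill.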